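`c1cncc([C@H:5]2[N:2]=[CH:3][CH2:6]2)c1`

The bonds to make and break, by their labels, are C5-C6, C3-C6, N2-C5 and N2-C3, all in this reaction: `c1cncc([C@H:5]2[N:2]=[CH:3][CH2:6]2)c1>>c1cncc(/[CH:5]=[N:2]/[CH:3]=[CH2:6])c1`. The step drawn here, read from left to right, is a four-electron ring opening of a 1-azetine. What do you have on the left? You have a four-membered ring of C5, N2, C3 and C6, with one nitrogen in it. N2 and C3 share the double bond of that ring, and C3 carries one hydrogen. C6 is a methylene group, joined to C3 on one side and to C5 on the other. C5 is the stereocentre of the drawing, and it holds four different partners: N2, C6, one hydrogen and a pyridine ring. How is that pyridine ring attached? It is joined to C5 through the ring carbon two bonds away from the pyridine nitrogen, and none of its bonds stands among the four you have just read.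

Which bond goes? C5-C6 breaks, and the four-membered ring is open. What becomes of the other three? N2-C3 drops to a single bond. C3-C6 rises to a double bond. N2-C5 rises to a double bond. How many bonds form between atoms that were unconnected on the left? None: every new double bond lies on a link already drawn in the ring.

What is new on the right, then? It is an open chain with two double bonds, one on each side of N2. C5 now bears its hydrogen and the pyridine ring at one end, and C6 is a methylene end at the other. The drawing places the pyridine ring and C3 on opposite sides of N2-C5.

Counted from the reactant at its lowest located minimum; in this class one molecule passes through the saddle point; all at B3LYP-D3(BJ)/def2-SVP, geometries and harmonic frequencies too, as an ideal gas at 298.15 K and 1 atm. From electronic to Gibbs free energy a barrier adds three changes: zero-point energy, thermal enthalpy, and entropy times minus the temperature. In electronic energy 26.2 kcal/mol, in free energy 25.1 kcal/mol: this reaction's correction comes to -1.1 kcal/mol. In the 329 reactions counted for this class the median correction is -1.6 kcal/mol, four in five from -2.4 kcal/mol to -1.1 kcal/mol; here it lies at the upper end of that range. A margin of 0.8 kcal/mol around the electronic barrier less 1.6 kcal/mol took in at least four in five of these reactions: keep it for a further reaction. What the median correction gives here, 24.6 kcal/mol, misses the computed 25.1 kcal/mol by 0.5 kcal/mol: inside the margin.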